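`CCC[C:8]#[N+:2][CH-:10][C:6]1=[C:4]([CH3:5])CCC1>>CCC/[CH:8]=[N:2]/[CH:10]=[C:6]1/CCC[C:4]1=[CH2:5]`

`Brc1ccc([C:8]#[N+:2][CH-:10][C:6]2=[C:4]([CH3:5])CCC2)cc1>>Brc1ccc(/[CH:8]=[N:2]/[CH:10]=[C:6]2/CCC[C:4]2=[CH2:5])cc1`

One class holds both reactions shown: taken from left to right as drawn, either one is a [1,6] shift of hydrogen from a methyl group, cis to the dipole on the far carbon of the vinyl group, to the nitrile carbon of a C-vinyl nitrile ylide, giving a 2-azatriene.

The single change between the two structures is the group on C8: a propyl group in the propyl member, a 4-bromophenyl group in the 4-bromophenyl member. On the left-hand side each member is a nitrile ylide, with the positive formal charge on N2 and the negative one on C10. C10 is bonded to C6, a carbon of a five-membered ring, and C6 is double-bonded to the ring carbon C4. C4 bears the methyl carbon C5, one of whose hydrogens is H5. On the right-hand side each member is an azatriene that carries no formal charges, with C5 as a methylene end on the ring. The bonds change alike in both members. H5-C8 forms and H5-C5 breaks. C5-C4 rises to a double bond. C6-C10 rises to a double bond. C4-C6 drops to a single bond. C8-N2 drops from a triple to a double bond. The varied group stands on C8 on both sides, directly on an atom whose bonds change: C8 holds the former H5 on the right-hand side. The propyl group is joined to C8 through a methylene carbon, the 4-bromophenyl group through a ring carbon, with the bromine on the ring carbon opposite. N2 separates C8 and its group from the atoms C10, C6, C4 and C5.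

The level B3LYP-D3(BJ)/def2-SVP and electronic energy are common to the four reaction energies; the same structures, those optimised in the gas phase, are used in both media; reaction energies are ranked with their signs, the more negative being the lower, and not ranked at 1.0 kcal/mol or less apart; one definition serves both members: right-hand side less left-hand side, taken between the reactant and the product, each at its lowest located minimum. In the gas phase the reaction energy of the propyl member is -20.0 kcal/mol and that of the 4-bromophenyl member -22.2 kcal/mol; the difference comes to 2.2 kcal/mol, and the lower value belongs to the 4-bromophenyl member. The propyl member has a reaction energy of -19.9 kcal/mol in a conductor-like polarizable continuum model of acetonitrile, the 4-bromophenyl member one of -22.5 kcal/mol; the difference comes to 2.6 kcal/mol, and the lower value belongs to the 4-bromophenyl member. The difference, the 4-bromophenyl member's reaction energy less the propyl member's, is what a formal exchange would cost or give: the 4-bromophenyl member's reaction forwards together with the propyl member's backwards. The step from the gas phase to the conductor-like model of acetonitrile changes the reaction energy of the propyl member by +0.1 kcal/mol and that of the 4-bromophenyl member by -0.3 kcal/mol; the difference reads -2.2 kcal/mol in the gas phase and -2.6 kcal/mol in the conductor-like model of acetonitrile and so changes by 0.4 kcal/mol. From 113 reactions of this class 123 pairs were formed and counted: one reaction energy shifts by 0.3 kcal/mol and a pair's difference by 0.3 kcal/mol (median sizes); in eight pairs out of ten the difference changes by 0.7 kcal/mol at most; of 88 pairs with a lower member in the gas phase, that member is still the lower in the conductor-like model of acetonitrile in 78, the other one in none, and the call is too close in 10; this pair is one of the pairs counted for the class. Given a further pair from this class, take the difference as it stands in the gas phase and use that value in the conductor-like model of acetonitrile: eight pairs out of ten stay within 0.7 kcal/mol; of the 88 ranked pairs the ranking survives in 78; for a single reaction energy the median shift, 0.3 kcal/mol, is not above the 0.3 kcal/mol by which a difference changes; agreement between the two settings is counted; the accuracy of the continuum model is a separate matter. The rule, applied to this pair, misses by 0.4 kcal/mol, within the 0.7 kcal/mol allowed; and the 4-bromophenyl member keeps the lower reaction energy from the gas phase to the conductor-like model of acetonitrile.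

How often such an estimate holds was counted on some computed cases of the class; for further cases it may hold less often.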